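The bonds to be made in `C[c:9]1[n:7][n:10][cH:3][n:5][n:6]1.C1CC1[C:1]#[CH:11]>>C[C@@:9]12[N:7]=[N:10][C@@H:3]([N:5]=[N:6]1)[CH:11]=[C:1]2C1CC1` are C9-C1 and C3-C11, and the drawing shows none that breaks. As drawn, from left to right, this step is a Diels-Alder reaction of an azine with an alkyne. The azine is a tetrazine, a six-membered ring of four nitrogen atoms and two carbon atoms. Its carbons, C9 and C3, stand opposite each other, linked on one side through N7 and N10 and on the other through N6 and N5. C9 carries a methyl group and C3 a hydrogen atom. The alkyne is terminal: C1 carries a cyclopropyl group, C11 a hydrogen atom, and C1-C11 is the triple bond. C1-C11 drops to a double bond. C9-N7, C9-N6, N5-C3 and N10-C3 each drop to a single bond. N7-N10 rises to a double bond, and N6-N5 rises to a double bond. The product is a bicycle with C9 and C3 as its bridgeheads, joined by three bridges of two atoms, each drawn with a double bond. C9 now bears its methyl group and C1 on the two nitrogen atoms, and C3 its hydrogen atom and C11. In this class two molecules meet at the saddle point; its barriers here are measured from the separated molecules, at B3LYP-D3(BJ)/def2-SVP, gas phase, on that level's own geometries and harmonic frequencies. At absolute zero the vibrations still hold energy, the zero-point energy; its change up to the saddle point corrects the electronic barrier. A barrier of 14.8 kcal/mol with zero-point energy stands beside this step's electronic barrier of 13.6 kcal/mol: the correction is +1.2 kcal/mol. Four in five corrections among 182 counted steps of this class fall between +0.8 kcal/mol and +1.5 kcal/mol; the median is +1.1 kcal/mol; the step told here lies inside that range. For a further step of the class: its electronic barrier plus 1.1 kcal/mol, margin 0.4 kcal/mol: enough in at least four of five counted steps. Applied here the rule yields 14.7 kcal/mol, the calculation 14.8 kcal/mol; that leaves 0.1 kcal/mol, which is inside the margin.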